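Let us begin with what the forecaster could see, and what not. It saw the two reactants, `C[O:3][N:6]=O` and `C[NH:9][CH2:1]C`, and the two products, `C[O:3][CH2:1]C` and `C[NH:9][N:6]=O`. It was told which bonds change. It saw no number of the calculation.

You can read the bookkeeping off the drawings yourself. C1-N9 breaks and O3-N6 breaks. N9-N6 forms and C1-O3 forms. What ring do the reacting atoms make? A ring of four atoms: C1, N9, N6 and O3.

Now the reasoning toward a barrier. The forecaster reasoned that a closed ring of four atoms would suit a tetrahedral carbon poorly. It expected the incoming oxygen and the leaving nitrogen to sit on the same side of that carbon, so that overlap should be poor. The forecaster judged that the nitroso nitrogen would be the more forgiving centre, and it thought that the amine nitrogen should attack it readily. The alkyl groups were expected to help only a little. From this the forecaster concluded that the barrier should exceed that of an ordinary polar substitution.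

And the look of the saddle point? The forecaster thought that the products should lie below the reactants. It reasoned that a barrier enforced by geometry should nonetheless give a central transition state, with the partial bonds about equally advanced. It guessed a stretched distance between carbon and oxygen, and it expected the new contact between the two nitrogens to be slightly shorter than that.

Turn now to the geometry from the calculation. The saddle point shows lengths of 1.51 Å for N9-N6 and 2.17 Å for C1-O3 and 2.20 Å for C1-N9 and 2.10 Å for O3-N6 at the transition state.

How far has each bond changed there? A word on the measure is needed: the bond orders are of Wiberg's kind, in the IAO basis and the charges are IAO charges, at B3LYP-D3(BJ)/def2-SVP on the data set's geometries. For the two forming bonds, the bond order of N9-N6 at the transition state, 0.92, is larger than that of C1-O3, 0.39. For the two breaking bonds, the bond order of C1-N9 at the transition state, 0.37, is larger than that of O3-N6, 0.27. In shares of the change, N9-N6 has made 71% of its change in bond order at the transition state, and C1-O3 has made 41% of its change in bond order. For the other pair, C1-N9 has made 64% of its change in bond order, and O3-N6 has made 76% of its change in bond order. The partial bonds are thus less equally advanced than the forecaster expected, with C1-O3 lagging behind the others. Over the whole ring, the four forming and breaking bonds have made 63% of their change in bond order on average.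

What about carbon, the atom that the forecaster worried over? On its two bonds: at the transition state, C1-N9 is further along than C1-O3.

Now you need energies, and a convention comes with them: barriers are counted from the separate reactants, each as the data set optimised it on its own; unless something else is named they are given in electronic energy, in the gas phase, at B3LYP-D3/TZVP. The RGD1 data set reports no path followed from this saddle point at a DFT level; it assigned the saddle point to this reaction with a trained classifier; the energies, at B3LYP-D3/TZVP, are the set's own, and the bond orders and charges are ours, at B3LYP-D3(BJ)/def2-SVP on the set's geometries.

How high is the saddle point? The calculation gives a barrier in electronic energy at B3LYP-D3/TZVP in the gas phase (above the separate reactants, each as the data set optimised it on its own) that comes to 72.4 kcal/mol. For the two sides of the equation it gives a reaction energy of -11.8 kcal/mol in electronic energy at B3LYP-D3/TZVP in the gas phase (between the molecules of the two sides, each as the data set optimised it on its own). For the way back it gives a reverse barrier in electronic energy at B3LYP-D3/TZVP in the gas phase (above the separate products, each as the data set optimised it on its own) that comes to 84.2 kcal/mol.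

That leaves the verdicts, item by item. On the barrier: the blind forecast of 48.0 kcal/mol for the barrier in electronic energy at B3LYP-D3/TZVP in the gas phase (above the separate reactants, each as the data set optimised it on its own) lies 24.4 kcal/mol under the calculated value. On the position of the saddle point: the blind forecast that the transition state would be central does not hold: the transition state is late. On the bond between the two nitrogens: the blind forecast of 1.95 Å for N9-N6 at the transition state is 0.44 Å longer than the calculated value. On the bond between carbon and oxygen: the forecast of 2.00 Å for C1-O3 is 0.17 Å shorter than the calculated value.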